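In `COC(=O)[C:2]1=[C:7](C)[CH2:4][C:9](=O)[O:3][CH2:1]1>>COC(=O)[C:2]([C:7](C)=[CH2:4])=[CH2:1].O=[C:9]=[O:3]`, a methyl ester group sits on C2 and a methyl group on C7, the two carbons of the ring double bond. The reactant is a six-membered cyclic ester: its ring holds one oxygen atom, one carbonyl carbon, two methylene carbons and the two alkene carbons. The methylene carbon C4 lies between C7 and the carbonyl carbon C9, which bears the exocyclic carbonyl oxygen. The methylene carbon C1 lies between C2 and the ring oxygen O3, and O3 is bonded to C9. Each alkene carbon has a methylene neighbour in the ring. Two ring bonds break, C4-C9 and C1-O3, and the ring comes apart into two molecules. C9 leaves with both of its oxygen atoms as carbon dioxide, a molecule in which O3-C9 rises to a double bond. In the other product, an open chain with no ring, C4-C7 and C2-C1 rise to double bonds and C7-C2 drops to a single bond, with C1 and C4 as the methylene ends of a diene. For this reaction's class there is a card (a summary in numbers, counted over reactions of one class), made from 45 reactions that we computed ourselves; as drawn, each is a retro-hetero-Diels-Alder loss of carbon dioxide from a 3,6-dihydro-2-pyranone to a diene; all of them start from a 3,6-dihydro-2-pyranone with groups at positions 4 and 5, neither of them an aryl or hetaryl group; their size: 9 to 12 non-hydrogen atoms in all. A barrier counts from the minimum at the reactant end of the path; all energies are electronic, at ωB97M-V/def2-TZVP//B3LYP-D3(BJ)/def2-SVP in the gas phase. The card's barriers have a median of 45.3 kcal/mol; eight of ten lie between 36.4 kcal/mol and 50.5 kcal/mol. Tried on its own members, each left out in turn, the median of the others misses the calculated barrier by 3.3 kcal/mol on the mean; 58% of these estimates lie within two kcal/mol. This reaction's own estimate, made without it, is 45.4 kcal/mol. Computed for this reaction itself, the barrier is 44.1 kcal/mol. This barrier lies inside the span in which eight of ten of the card's barriers lie. The estimate came out 1.3 kcal/mol too high, a miss smaller than the card's mean error of 3.3 kcal/mol. At the saddle point, C4-C9: between 1.69 Å and 1.80 Å in eight of ten of the card's reactions, 1.75 Å by the card's estimate, 1.82 Å in the calculation; C1-O3: between 2.14 Å and 2.22 Å in eight of ten of the card's reactions, 2.19 Å by the card's estimate, 2.16 Å in the calculation.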